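On the azide `COC(=O)[N:4]=[N+:2]=[N-:5]` the ester group sits on N4, attached through its carbonyl carbon. N2 is the middle nitrogen, drawn with the positive charge, and N5 is the terminal nitrogen, drawn with the negative charge and carrying no substituent. On the alkyne `C[C:1]#[C:8]C1CCC1` the triple bond runs between C1 and C8. C1 bears a methyl group. C8 bears a cyclobutyl ring, attached through a ring carbon that has one hydrogen and two ring methylenes beside it. So the two alkyne carbons differ only in the group they carry, and both groups are plain alkyl.

The atoms that have to bond are N4 and N5 on the azide and C1 and C8 on the alkyne, and there are exactly two ways to pair them. Path 2 is `COC(=O)[N:4]=[N+:2]=[N-:5].C[C:1]#[C:8]C1CCC1>>COC(=O)[n:4]1[n:2][n:5][c:1](C)[c:8]1C1CCC1`. Here N4-C8 forms and N5-C1 forms, and the cyclobutyl ring ends up on the ring carbon next to the ester-bearing N4. Path 1 is `COC(=O)[N:4]=[N+:2]=[N-:5].C[C:1]#[C:8]C1CCC1>>COC(=O)[n:4]1[n:2][n:5][c:8](C2CCC2)[c:1]1C`. Here N4-C1 forms and N5-C8 forms, and the methyl group is the neighbour of N4 while the cyclobutyl ring sits next to N5. Both products hold a five-membered ring of three nitrogens and two carbons, and they differ only in which carbon carries which group. Two bonds form on each path and nothing is drawn as breaking. The ester group and the cyclobutyl ring come through intact on both paths.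

Here is what a forecaster expected from the structures alone. The forecaster reasoned that the ester group would deplete the azide of electrons. It mistakenly reasoned that N4 would take the main electron-accepting role, which in an azide belongs to the terminal nitrogen, N5. The forecaster thought that methyl and cyclobutyl would be close as alkyl donors, and that cyclobutyl would be slightly the stronger. It argued that the ring on C8 would then push a little extra electron density toward C1. On the forecaster's view of the azide, that should pair N4 with C1, which would mean path 1. The forecaster argued that the ester on N4 would lie close to the substituent on the carbon it approached. On path 2 that substituent would be the cyclobutyl ring, with its methine hydrogen and ring methylenes near the carbonyl. On path 1 the ester would face a methyl group, and the ring would sit beside N5 with nothing to run into. The forecaster judged that the two effects would reinforce each other. The forecaster expected that path 1 would have the lower barrier.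

Energies are given in electronic energy at ωB97M-V/def2-TZVP//B3LYP-D3(BJ)/def2-SVP in the gas phase and a barrier is counted from the separated molecules, unless something else is named. The blind forecast that path 1 would have the lower barrier does not hold: the barrier in electronic energy above the separated molecules at ωB97M-V/def2-TZVP//B3LYP-D3(BJ)/def2-SVP in the gas phase on path 1, 20.7 kcal/mol, and that on path 2, 19.9 kcal/mol, are about the same.

Next, the transition states themselves. The bond orders are of Wiberg's kind, in the IAO basis, at B3LYP-D3(BJ)/def2-SVP. Take the pairing with the cyclobutyl ring beside N4: N4-C8 has made 19% of its change in bond order at the transition state of path 2, and N5-C1 has made 26% of its change in bond order. Same two questions for the pairing with the methyl group beside N4: N4-C1 has made 19% of its change in bond order at the transition state of path 1, and N5-C8 has made 25% of its change in bond order. In the calculation, the transition state is early in both paths. Side by side, the two paths are about the same in the mean share of their change in bond order that the two forming bonds have made and the synchronicity, all at the transition state.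

Back to the energies of the two saddle points. For the gap, the barrier in electronic energy above the separated molecules at ωB97M-V/def2-TZVP//B3LYP-D3(BJ)/def2-SVP in the gas phase of path 2 and that of path 1 lie 0.8 kcal/mol apart, which counts as about the same. Path 2 and path 1 lie too close to name a winner.

The products are still to compare. On that side of the reaction, the reaction energy in electronic energy between the separate, relaxed molecules of the two sides at ωB97M-V/def2-TZVP//B3LYP-D3(BJ)/def2-SVP in the gas phase on path 1, -66.9 kcal/mol, is lower than that on path 2, -65.2 kcal/mol. One more pair of barriers goes into these notes: the barrier in electronic energy above the separated molecules at B3LYP-D3(BJ)/def2-SVP in the gas phase on path 2, 12.8 kcal/mol, is lower than that on path 1, 14.1 kcal/mol.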